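`C=C1[CH:3]([NH:11][C:7](N)=O)[CH:9]1C>>[H]/[N:11]=[CH:3]\C(=C)[CH:9](C)[C:7](N)=O` is the first reaction; `[H]/N=c1\occ[n:1][cH:8]1>>[NH-]C1=[C+:8][NH:1]C=CO1` is the second reaction. Between the opening of the three-membered ring that carries a urea and the shift of a hydrogen from carbon to nitrogen in the six-membered ring, does the same reaction have the higher barrier in electronic energy and in free energy?

Take the first reaction from the left of its arrow. The molecule is a methylenecyclopropane: a ring of three carbon atoms, one of which carries a methylene group through an exocyclic double bond. The other two ring atoms bear labels. C9 holds a methyl group and one hydrogen. C3 holds one hydrogen and the nitrogen N11, and N11 holds one hydrogen and the carbonyl carbon C7. C7 completes a urea: besides N11 it carries a doubly bonded oxygen and an amino group.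

Four bonds of this molecule change. C9-C3 breaks, and the three-membered ring is gone. C7-N11 breaks as well, which parts the urea carbon from the nitrogen that held it. C9-C7 forms in the same step, which places the carbonyl carbon on the ring carbon that bore the methyl group. C3-N11 rises to a double bond. N11 ends as an imine nitrogen with its one hydrogen, and C3 keeps its hydrogen too. The atoms C3, N11, C7 and C9 are the reacting atoms, and at the transition state they form a ring of four atoms; each of the four changing bonds is one side of that ring. Nothing in the present account concerns the sequence of these changes along the path.

What stands on the right of the arrow is an open chain. Read from its nitrogen end, it runs N11, C3, the former ring carbon with its methylene group, C9 with its methyl group, and C7, which ends the chain as a primary amide with its oxygen and its amino group still in place. The urea has given way to an imine and an amide, and the methylene group stands on both sides of the arrow. Counted off the two drawings, the molecule has ten bonds to hydrogen on the left and ten on the right, every hydrogen stays on the atom that held it, and neither side carries a formal charge.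

The second reaction starts from a molecule of another build. Its ring has six atoms: one oxygen, the nitrogen N1 and four carbons. One ring carbon stands next to the oxygen and carries an exocyclic imino group, a nitrogen with one hydrogen, through a double bond. C8 is the next ring atom on the other side of that carbon; it bears the hydrogen H8 and is bonded to N1. N1 bears no hydrogen. The two remaining ring carbons lie between N1 and the oxygen and bear one hydrogen each.

Two bonds form or break. C8-H8 breaks and N1-H8 forms, so H8 passes from C8 to its ring neighbour N1. The ring keeps its six atoms, and every heavy atom keeps the neighbours it had. The product is drawn with formal charges that the reactant lacks. The exocyclic nitrogen carries a negative charge and is drawn with a single bond to its ring carbon, and C8, now without a hydrogen, carries a positive charge and is drawn with a double bond to that same ring carbon. Counted off the drawings, four bonds to hydrogen stand on each side: that of the exocyclic nitrogen, those of the two remaining ring carbons, and the one to H8, on C8 at the left of the arrow and on N1 at the right.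

Laid side by side, the drawings part in several ways. The first reaction takes a ring apart and moves a carbon from nitrogen to carbon; the second reaction leaves its ring closed and moves a hydrogen. The first reaction has four changing bonds, all between heavy atoms; the second reaction has two that form or break, both to one hydrogen, besides its drawn changes of bond order. Formal charges appear on one drawing alone, the product of the second reaction. The two are alike in holding nitrogen and oxygen, and each shows a carbon-nitrogen double bond outside a ring, on the right of the arrow in the first reaction and on the left in the second.

Read across the two sets of changing bonds, one or more of the bonds that form or break in the second reaction end at a hydrogen atom, in the first reaction none does; both start from one molecule and end as one; the two are paired because their electronic barriers lie within 5.0 kcal/mol, their heavy atoms within three, they share no molecule and are not of one class.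

The level is ωB97M-V/def2-TZVP on geometries from B3LYP-D3(BJ)/def2-SVP in the gas phase throughout; each barrier is counted from the minimum at the reactant end of the path. Temperature 298.15 K; zero-point and thermal terms from a frequency calculation at B3LYP-D3(BJ)/def2-SVP. From electronic energy to free energy, the first reaction's barrier in kcal/mol reads 85.7 (electronic energy), 83.5 (zero-point energy added), 83.2 (enthalpy), 84.3 (free energy, harmonic, 1 atm), 84.0 (free energy, low modes after Grimme, 1 M). From electronic energy to free energy, the second reaction's barrier in kcal/mol reads 86.8 (electronic energy), 82.5 (zero-point energy added), 82.7 (enthalpy), 82.0 (free energy, harmonic, 1 atm), 82.3 (free energy, low modes after Grimme, 1 M). A move of the standard state from 1 atm to 1 M changes neither free-energy barrier: one species goes in and one saddle point comes out in each reaction. Apart from the standard state, the last step moves the first reaction's barrier by about -0.3 and the second's by about +0.2 kcal/mol: the low modes' treatment after Grimme.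

The second reaction's barrier is the higher by 1.1 kcal/mol in electronic energy and the lower by 1.7 kcal/mol in free energy (low modes after Grimme, 1 M): the two have changed places. Zero-point energy gives +2.1, the step to enthalpy -0.5, the step to free energy +1.8 and the last step -0.6 kcal/mol to the first reaction's barrier less the second's: in sum +2.8 kcal/mol, from -1.1 kcal/mol in electronic energy to +1.7 kcal/mol in free energy (low modes after Grimme, 1 M); a plus raises the first reaction's barrier against the second's. The largest of the four parts is that of zero-point energy; among pairs of this kind (a hydrogen at the changing bonds in one reaction alone; both from one molecule to one) drawn as this one is, computed alike, in which one step leads at all, it is that step in 74 of every 100; zero-point energy and the last step pull against each other. Zero-point energy shifts the second reaction's barrier by -4.3 and the first reaction's by -2.2 kcal/mol; 2.1 kcal/mol lies between the two steps, and the lower one is the second reaction's.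

C8-H8 sits on the ring of the second reaction as drawn, at the carbon that stands between N1 and the carbon bearing the imino group. The first reaction has ten modes above 2,500 cm-1 in the reactant and ten at the saddle point; the second has four and three; in both the first count equals the number of bonds to hydrogen atoms; the second reaction has one such mode fewer at its saddle point and one bond to hydrogen that breaks, C8-H8; the first reaction has none fewer and none that breaks. Sorted into stretches of bonds to hydrogen and everything else, of the two zero-point steps the modes above 2,500 cm-1 give -0.5 in the first reaction and -4.5 kcal/mol in the second, 4.0 kcal/mol apart, the lower in the second reaction; all other modes together give -1.7 in the first and +0.2 kcal/mol in the second. In the present pair, where a hydrogen changes its neighbour in the second reaction and every hydrogen of the first reaction stays on its atom, the zero-point step is the lower where a hydrogen is among the atoms whose bonds form or break, as in 79 of 100 pairs of this kind; here every pair of the kind is counted, whichever step leads, and only the two zero-point steps are compared. Stretches of bonds to hydrogen make up the modes above 2,500 cm-1; the second reaction's saddle point has one such stretch fewer than the reactant, that of the bond to hydrogen that breaks, and that stretch's zero-point energy comes off the barrier; of the 4.0 kcal/mol that the modes above 2,500 cm-1 put between the two zero-point steps, all other modes together take back 1.9 kcal/mol.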